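A: The forecaster could see the structures, the bonds that change and what was asked. It could see no number of the calculation. The reaction as drawn is `C(=O)(C1CCN2C[C@H](NC(=O)/C(=N\OC)c3csc(N)n3)C(=O)N2C=1[C@@]([NH2+:7]CCC)([O-:1])OC)C.c1[nH:6][c:9](=[O:2])ccc1>>c1(/C(=N/OC)C(=O)N[C@H]2CN3CCC(=C([C@@]([OH:1])(OC)[NH:7]CCC)N3C2=O)C(C)=O)nc(N)sc1.c1cc[n:6][c:9](c1)[OH:2]`

B: What can anyone read off those structures?

A: In the substrate, N7 carries a positive formal charge and O1 a negative one. Both sit on the same carbon, which also bears a methoxy group. In the pyridone, H6 sits on N6 and O2 is bonded to C9. In the products, the former H6 sits on O1, the former H7 sits on O2, and N6 bears no hydrogen.

B: So which bonds change?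

A: O1-H6 and H7-O2 form, while N7-H7 and N6-H6 break. What happens here is a proton relay via 2-pyridone which converts a zwitterionic tetrahedral adduct into the neutral form.

B: What did the forecaster reason from those drawings?

A: The forecaster reasoned that separated charges on neighbouring atoms would be very costly. It expected the alkoxide to pull hard on the pyridone hydrogen. The forecaster assumed that little heavy-atom motion would be needed beyond slight compression of the ring.

B: And for the barrier?

A: The forecaster argued that zero-point loss of the two stretching modes would bring the free-energy barrier below the electronic one. It assumed that the entropy change would be small because the reactants should be organised for the relay. The forecaster concluded with one figure for the barrier.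

B: What about the two bonds that break?

A: The forecaster reasoned that the alkoxide would be the strongest driving force. It expected H6 to move first, so N6-H6 should be clearly stretched at the transition state. H7 should move only once negative charge built on the pyridone, which would leave N7-H7 moderately stretched.

B: Then the energies. How high is the step?

A: For the energies, the scale is gas-phase free energy (298 K, 1 atm, Grimme's treatment of low modes), from the reactant-side minimum, except where stated; in that minimum the molecules lie together as one complex. Behind both energies and geometries stands OrbMol v2 (a neural network potential). Between the two sides the calculation returns a -0.8 kcal/mol reaction energy from one end of the path to the other, where the products stay together as one complex. The step itself has a barrier of 1.8 kcal/mol. The blind guess of 3.0 kcal/mol for the barrier proved 1.2 kcal/mol too high. One initial conformer underlies the barrier.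

B: What do the forming bonds look like at the transition state?

A: On the side of O1, the computed saddle point shows O1-H6 measuring 1.14 Å in the transition state, and the product side has O1-H6 at 0.99 Å at the path's product end. On the side of O2, the saddle point has H7-O2 of length 1.52 Å at the saddle, and the product side has an H7-O2 distance of 1.00 Å at the end of the path.

B: Can you put bond orders beside those lengths?

A: Yes. Bond orders are Wiberg values, taken from GFN2-xTB. The saddle point carries an O1-H6 bond order of 0.50 at the transition state and an H7-O2 bond order of 0.18. For the two bonds that break, the same structure carries an N7-H7 bond order of 0.71 and an N6-H6 bond order of 0.36. In the pyridone ring it has an O2-C9 bond order of 1.39.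

B: Now the lengths of the breaking bonds. What about the ammonium side?

A: The reactant side has N7-H7 at 1.04 Å at the path's start, and the saddle point has N7-H7 measuring 1.09 Å in the transition structure. The guess of 1.15 Å for N7-H7 lay 0.06 Å too long.

B: And the bond on the pyridone nitrogen?

A: The computed reactant side has N6-H6 of length 1.05 Å in the path's first minimum, and the saddle point has an N6-H6 separation of 1.36 Å in the transition state. The guess of 1.32 Å for N6-H6 was 0.04 Å too short. The potential aims to copy ωB97M-V/def2-TZVPD. The energy of the saddle point was lowered by three tenths of a kcal/mol, a correction fitted to DFT on related steps.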